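Question: starting from the drawn structures, how does `C/[C:7](O)=[C:3](/N)[CH:8]=O` turn into `C[C@]1(O)C(=O)[C@H]1N`, in what sequence do the bonds change, where does the transition state lie, and what does the step cost?

Read the groups off the reactant. C7 carries a methyl group and a hydroxyl group and is joined by a double bond to C3. C3 carries an amino group and the aldehyde carbon C8. C8 bears its carbonyl oxygen and the hydrogen H8. In the product the carbonyl carbon is a member of a three-membered ring with the two former alkene carbons, and the former H8 stands on C3 beside the amino group. The bond changes can be named from this. C7-C8 forms. C8-H8 breaks. C3-H8 forms. C7-C3 drops to a single bond. The labelled reaction is `C/[C:7](O)=[C:3](/N)[CH:8]=O>>C[C@:7]1(O)[C:8](=O)[C@H:3]1N`, and at the transition state the reacting atoms form a ring of four atoms.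

From the structures alone, a forecaster expected the carbon-carbon bond to move first. The forecaster reasoned that C7 would be pushed toward the carbonyl carbon by the hydroxyl and amino groups on the alkene, though it was mistaken about the hydroxyl group, whose π donation enriches C3 rather than C7. It reasoned that C3 would then be left poor in electrons, and that only then would H8 have cause to shift as a hydride. The forecaster concluded that ring closure and hydrogen shift would be staggered, so that the path would run in two stages through a single transition state. The forecaster judged the small ring and the lost conjugation to be costly, so it expected a late transition state. It also expected a high barrier for closing a ring and shifting a hydrogen in one step.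

Now the computed path, from the reactant end. On conventions, the level is B3LYP-D3(BJ)/def2-SVP in the gas phase and the energies are given in electronic energy, unless something else is named; a barrier is counted from the minimum at the reactant end of the path. In addition, charges are IAO charges and bond orders are Wiberg bond orders in the IAO basis.

The place to look at the start of the stretch is the gap between C7 and C8, with H8 still on the aldehyde carbon: at 1% of the stretch of the path in which the bonds change the electronic energy at B3LYP-D3(BJ)/def2-SVP in the gas phase is 43.3 kcal/mol above the minimum at the reactant end of the path, with C3-H8 at 2.22 Å (bond order 0.00), C7-C8 at 2.12 Å (0.16), C8-H8 at 1.11 Å (0.90).

Further on, the thing to watch is H8 and its two carbon partners, alongside the ring bond: at 75% of that stretch the energy is 84.1 kcal/mol, with C3-H8 at 1.86 Å (bond order 0.10), C7-C8 at 1.59 Å (0.76), C8-H8 at 1.17 Å (0.72).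

Where is the top of the path? In the calculation, the transition state lies at 81% of the stretch of the path in which the bonds change. About its character: the blind forecast that the transition state would be late does not hold: judged by how far the bond changes have come, the transition state is central.

Now the sequence. The forecast that C7-C8 would change before C8-H8 along the path holds: along the path C7-C8 changes before C8-H8. For the two bonds to hydrogen, along the path C8-H8 and C3-H8 change together. The blind forecast that the path would run in two stages does not hold: along the path the bonds change in one stage.

What remains is the height. The path passes over a barrier of 86.0 kcal/mol in electronic energy above the minimum at the reactant end of the path at B3LYP-D3(BJ)/def2-SVP in the gas phase. A single-point energy on the same geometries yields a barrier of 84.0 kcal/mol in electronic energy above the minimum at the reactant end of the path at ωB97M-V/def2-TZVP//B3LYP-D3(BJ)/def2-SVP in the gas phase. As to the cost, the blind forecast of 52.0 kcal/mol for the barrier in electronic energy above the minimum at the reactant end of the path at B3LYP-D3(BJ)/def2-SVP in the gas phase was 34.0 kcal/mol too low.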